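In which orientation do `C[N-][N+]#CC(F)(F)F` and `C#CCc1ccc(Cl)cc1` join to a ring, and what separates the two orientations at their transition states?

Both paths start from the same two molecules, which read `C[N-:7][N+:3]#[C:4]C(F)(F)F` and `Clc1ccc(C[C:1]#[CH:9])cc1` with their atoms labelled. In the nitrogen-bearing molecule, N7 carries the methyl group and a formal negative charge, N3 carries a formal positive charge, and C4, triple-bonded to N3, bears the trifluoromethyl group. In the other molecule, C1 and C9 are the two carbons of the triple bond: C1 bears the methylene group that leads to the chlorophenyl ring, and C9 bears a hydrogen. Each path ends in a five-membered ring with two neighbouring nitrogens. Its members are N7, N3, C4, C1 and C9. Each path makes two new bonds, one from C4 and one from N7, and the paths part over which triple-bond carbon goes to which end.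

On the substituted carbon at nitrogen path, `C[N-:7][N+:3]#[C:4]C(F)(F)F.Clc1ccc(C[C:1]#[CH:9])cc1>>C[n:7]1[n:3][c:4](C(F)(F)F)[cH:9][c:1]1Cc1ccc(Cl)cc1`, C4-C9 and N7-C1 form, and C1 with its methylene group ends up bonded to N7 in `Cn1nc(C(F)(F)F)cc1Cc1ccc(Cl)cc1`. On the substituted carbon at carbon path, `C[N-:7][N+:3]#[C:4]C(F)(F)F.Clc1ccc(C[C:1]#[CH:9])cc1>>C[n:7]1[n:3][c:4](C(F)(F)F)[c:1](Cc2ccc(Cl)cc2)[cH:9]1`, C4-C1 and N7-C9 form, and C1 ends up bonded to C4 in `Cn1cc(Cc2ccc(Cl)cc2)c(C(F)(F)F)n1`.

Three questions stand open. How far have the new bonds come at each transition state? How high is each barrier? And where does charge sit at each transition state?

As for the terms used below, the charges are IAO charges and the bond orders are of Wiberg's kind, in the IAO basis, at B3LYP-D3(BJ)/def2-SVP. At each transition state the reacting atoms form a ring of five atoms. Following C4 and N7 toward the triple bond, the calculation finds lengths of 2.28 Å for C4-C9 and 2.56 Å for N7-C1 at the transition state of the substituted carbon at nitrogen path. The rival orientation brings C1 to C4 and C9 to N7, and the optimised structure has lengths of 2.39 Å for C4-C1 and 2.36 Å for N7-C9 at the transition state of the substituted carbon at carbon path. In that structure, at the transition state of the substituted carbon at carbon path, C4-C1 and N7-C9 are about equally far along. As for the position along the path, the transition state is early in both paths.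

The next question is the height of the two barriers. Unless something else is named, an energy here is an electronic energy at ωB97M-V/def2-TZVP on geometries from B3LYP-D3(BJ)/def2-SVP in the gas phase and a barrier is counted from the separated molecules. In the calculation, the barrier in electronic energy above the separated molecules at ωB97M-V/def2-TZVP//B3LYP-D3(BJ)/def2-SVP in the gas phase on the substituted carbon at nitrogen path, 6.8 kcal/mol, and that on the substituted carbon at carbon path, 7.2 kcal/mol, are about the same. Put as a single gap, the barrier in electronic energy above the separated molecules at ωB97M-V/def2-TZVP//B3LYP-D3(BJ)/def2-SVP in the gas phase of the substituted carbon at carbon path and that of the substituted carbon at nitrogen path lie 0.4 kcal/mol apart, which counts as about the same. For the verdict, the substituted carbon at nitrogen path and the substituted carbon at carbon path lie too close to name a winner.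

What, then, can be set side by side at the two transition states? Start at the carbon carrying the trifluoromethyl group: the charge on C4 at the transition state of the substituted carbon at nitrogen path, -0.08 e, and that at the transition state of the substituted carbon at carbon path, -0.08 e, are about the same. Moving to the methyl-bearing nitrogen, the charge on N7 at the transition state of the substituted carbon at carbon path, -0.15 e, is more positive than that at the transition state of the substituted carbon at nitrogen path, -0.18 e. On the other side of the forming ring, the calculation places a charge of -0.24 e on C9 at the transition state of the substituted carbon at nitrogen path and a charge of 0.00 e on C1. On the matching atoms of the rival orientation it places a charge of -0.23 e on C9 at the transition state of the substituted carbon at carbon path and a charge of -0.03 e on C1.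

The two products differ in the position of the methylene group. For them, the reaction energy in electronic energy between the separate, relaxed molecules of the two sides at ωB97M-V/def2-TZVP//B3LYP-D3(BJ)/def2-SVP in the gas phase on the substituted carbon at carbon path, -117.8 kcal/mol, is higher than that on the substituted carbon at nitrogen path, -119.9 kcal/mol. For the barriers at the geometry level, the barrier in electronic energy above the separated molecules at B3LYP-D3(BJ)/def2-SVP in the gas phase on the substituted carbon at nitrogen path, 1.8 kcal/mol, and that on the substituted carbon at carbon path, 2.2 kcal/mol, are about the same.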